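Which bonds change when this four-membered ring splits into two molecules, and how high is the barrier?

Start from the drawing, `C[C@@:2]1(C(=O)C(F)(F)F)[CH2:8][C:6](=O)[O:9]1>>C[C:2](C(=O)C(F)(F)F)=[O:9].O=[C:6]=[CH2:8]`, where C2 carries a methyl group and a trifluoroacetyl group beside its two ring bonds. As drawn, from left to right, this step is a [2+2] cycloreversion of a beta-lactone to a ketene and a carbonyl compound.

Let us walk round the reactant slowly. Its ring is made of C2, C8, C6 and O9. The four neighbours of C2 are the methyl carbon, the carbonyl carbon of the trifluoroacetyl group, C8 and O9; all four differ, so C2 is a stereocentre as drawn. C8 is a methylene group with two hydrogens, and it links C2 to C6. C6 is the carbonyl carbon of the ring: it has a double bond to an oxygen outside the ring and single bonds to C8 and O9. O9 is the ring oxygen, which links C6 to C2 and carries nothing else.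

Now compare the two sides of the arrow. Two bonds of the ring break, C8-C2 and O9-C6. These two bonds share no atom, so the ring separates into two fragments. C8-C6 rises to a double bond, and C2-O9 rises to a double bond. No bond within the methyl group or the trifluoroacetyl group changes.

The ketene `[CH2:8]=[C:6]=O` is built from C6 and C8, and C6 now bears two double bonds, one to C8 and one to its oxygen. The carbonyl compound `C[C:2](=[O:9])C(=O)C(F)(F)F` holds C2, which is no longer a stereocentre, and its new carbonyl group stands directly beside the carbonyl group of the trifluoroacetyl unit.

Counted from the reactant at its lowest located minimum; in this class one molecule passes through the saddle point; all at B3LYP-D3(BJ)/def2-SVP in the gas phase, the geometries and harmonic frequencies too. Added here is the change in zero-point energy, the energy that a molecule's vibrations keep even at absolute zero. The barrier goes from 52.2 kcal/mol in electronic energy to 49.3 kcal/mol with zero-point energy: by -2.9 kcal/mol. In the 166 reactions counted for this class the median correction is -3.0 kcal/mol, four in five from -3.5 kcal/mol to -2.6 kcal/mol. What to try on a further reaction of the class: take off 3.0 kcal/mol, allow a margin of 0.5 kcal/mol; at least four cases in five stayed inside that. Here: 52.2 kcal/mol less 3.0 kcal/mol leaves 49.2 kcal/mol, against 49.3 kcal/mol computed: 0.1 kcal/mol apart, inside the margin.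

How often such an estimate holds was counted on some computed cases of the class; for further cases it may hold less often.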